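Read this reaction from its middle outward: `CC[N:7](/[CH:3]=[N:9]/COC(C)=O)[C:8](C)=O>>CC/[N:7]=[CH:3]/[N:9](COC(C)=O)[C:8](C)=O`. On the left, N7 carries an ethyl group and an acetyl group, whose carbonyl carbon is C8. Next to N7 stands C3, which bears one hydrogen and a double bond to N9, and N9 carries the acetoxymethyl group. What must change? You can read it off the two sides: C8-N9 forms, C8-N7 breaks, N7-C3 rises to a double bond and C3-N9 drops to a single bond.

The step drawn here, read from left to right, is a 1,3-shift of an acyl group between the two nitrogens of an amidine.

How would you picture that with no computer at hand? The forecaster pictured one concerted transfer through a cyclic arrangement of C8, N7, C3 and N9. It reasoned that the lone pair on N9 would attack C8 while the C8-N7 bond stretched. It argued that this approach would cost the acetyl group its conjugation with N7. The carbonyl oxygen should help by accepting electron density, but the shift would have no assisting partner.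

And the two ends of the step? The forecaster reasoned that the ethyl group on the new imine nitrogen would support the double bond to C3. It thought that the delocalized amide nitrogen N9 would tolerate the inductive pull of the acetoxymethyl group better than an imine nitrogen would. It concluded that the product should be the more stable end and that the step would run downhill.

Now to the energies, with one convention for all that comes: unless something else is named, barriers are counted from the minimum at the reactant end of the path and given in electronic energy, in the gas phase, at ωB97M-V/def2-TZVP//B3LYP-D3(BJ)/def2-SVP. The passage of the acetyl group from N7 to N9 meets a barrier that comes to 36.8 kcal/mol above the minimum at the reactant end of the path, in electronic energy at ωB97M-V/def2-TZVP//B3LYP-D3(BJ)/def2-SVP in the gas phase. The blind forecast of 36.0 kcal/mol for the barrier in electronic energy above the minimum at the reactant end of the path at ωB97M-V/def2-TZVP//B3LYP-D3(BJ)/def2-SVP in the gas phase turned out 0.8 kcal/mol too low, which counts as a hit.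

What if you keep the structures and change the method? On the geometries optimised at B3LYP-D3(BJ)/def2-SVP, the saddle point's and those of the minima on both sides, the barrier in electronic energy above the minimum at the reactant end of the path in the gas phase comes to 35.6 kcal/mol at B3LYP-D3(BJ)/def2-SVP, 38.2 kcal/mol at M06-2X/6-311+G(d,p), 39.0 kcal/mol at M06-2X/6-31G(d), 34.5 kcal/mol at PBE0-D3(BJ)/def2-TZVP and 36.8 kcal/mol at ωB97M-V/def2-TZVP. Take the shifts one at a time, beginning with the larger of the two basis sets for the same functional. Set against B3LYP-D3(BJ)/def2-SVP, M06-2X/6-311+G(d,p)//B3LYP-D3(BJ)/def2-SVP raises the barrier, counted from the minimum at the reactant end of the path, by 2.6 kcal/mol; both barriers are in electronic energy in the gas phase. The smaller basis set comes next: set against B3LYP-D3(BJ)/def2-SVP, M06-2X/6-31G(d)//B3LYP-D3(BJ)/def2-SVP raises the barrier, counted from the minimum at the reactant end of the path, by 3.4 kcal/mol; both barriers are in electronic energy in the gas phase. Does any method go the other way? Set against B3LYP-D3(BJ)/def2-SVP, PBE0-D3(BJ)/def2-TZVP//B3LYP-D3(BJ)/def2-SVP lowers the barrier, counted from the minimum at the reactant end of the path, by 1.1 kcal/mol; both barriers are in electronic energy in the gas phase.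

Last comes the medium around the molecule. Take the first solvent: the barrier, counted from the minimum at the reactant end of the path, falls by 1.9 kcal/mol on the way from the gas phase into a conductor-like polarizable continuum model of acetonitrile, at B3LYP-D3(BJ)/def2-SVP, in electronic energy. With the second model of that solvent, the barrier, counted from the minimum at the reactant end of the path, falls by 2.0 kcal/mol on the way from the gas phase into the SMD (solvation model based on density) continuum model of acetonitrile, at B3LYP-D3(BJ)/def2-SVP, in electronic energy. Switch solvent, and the barrier, counted from the minimum at the reactant end of the path, moves by 1.0 kcal/mol on the way from the gas phase into a conductor-like polarizable continuum model of toluene, at B3LYP-D3(BJ)/def2-SVP, in electronic energy: the two values count as about the same. The second model of this solvent completes the set: the barrier, counted from the minimum at the reactant end of the path, falls by 1.5 kcal/mol on the way from the gas phase into the SMD (solvation model based on density) continuum model of toluene, at B3LYP-D3(BJ)/def2-SVP, in electronic energy.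

Where does the step lead? The path shows a 0.2 kcal/mol reaction energy between the minima at the two ends of the path, in electronic energy at B3LYP-D3(BJ)/def2-SVP in the gas phase. The step has a 0.7 kcal/mol reaction energy between the minima at the two ends of the path, in electronic energy at ωB97M-V/def2-TZVP//B3LYP-D3(BJ)/def2-SVP in the gas phase. The blind forecast of -2.0 kcal/mol for the reaction energy in electronic energy between the minima at the two ends of the path at ωB97M-V/def2-TZVP//B3LYP-D3(BJ)/def2-SVP in the gas phase turned out 2.7 kcal/mol too low.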